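Which bonds have to be made and broken in `C[C:3](F)=[C:5]=O.CCC[CH:1]=[O:4]>>CCC[C@H:1]1[C@@:3](C)(F)[C:5](=O)[O:4]1`? C3-C1 forms and C5-O4 forms. C3-C5 drops to a single bond and C1-O4 drops to a single bond. Those four changes are the whole list: no atom leaves, and everything in the two partners ends up in one molecule.

What does each partner bring? One partner, `C[C:3](F)=[C:5]=O`, is a ketene. Its C3 carries a methyl group and a fluorine atom and is doubly bonded to C5, and C5 is also doubly bonded to an unlabelled oxygen. The other partner, `CCC[CH:1]=[O:4]`, is butanal: C1 carries a hydrogen atom and a propyl group and is doubly bonded to O4. No atom in either partner or in the product carries a formal charge as drawn.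

What does each labelled atom gain? C3 has three neighbours in the ketene and four in the product. C1 has three neighbours in butanal and four in the product. C5 goes from two neighbours to three, and O4 goes from one neighbour to two. Each of the four labelled atoms thus takes on exactly one new neighbour.

What structure results? Walk round `CCC[C@@H:1]1[O:4][C:5](=O)[C@:3]1(C)F`: C1 is joined to C3, C3 to C5, C5 to O4, and O4 back to C1, so a ring of four atoms closes and the product is a lactone. The unlabelled oxygen stays on C5, outside the ring, as a carbonyl group. As drawn, the partners hold three double bonds between them and the product holds one, that carbonyl group. The methyl group and the fluorine atom stay on C3; the propyl group and the hydrogen atom stay on C1.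

What about configuration? C1 and C3 each carry four different groups in the product, so it has two stereocentres, and it is drawn as one stereoisomer.

How high is the saddle point on the way from the two partners to the lactone?

No structure was relaxed in a solvent: each number there rests on single points at the gas-phase geometries and is set against the gas phase; energies are electronic, at B3LYP-D3(BJ)/def2-SVP, the barrier counted from the complex of the two partners; 0.5 kcal/mol or less counts as about the same. The calculation finds a barrier of 17.1 kcal/mol in the gas phase.

In acetonitrile the conductor-like model lowers the barrier by 2.0 kcal/mol and SMD lowers it by 2.5 kcal/mol.

In toluene the conductor-like model lowers the barrier by 1.1 kcal/mol and SMD lowers it by 1.3 kcal/mol.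

In the conductor-like model the barrier comes out 0.9 kcal/mol lower in acetonitrile than in toluene.

Charges are IAO charges. The labelled atoms are C1, the aldehyde carbon, O4, the aldehyde oxygen, C3, the ketene carbon with the methyl group and the fluorine atom, and C5, the ketene carbon with the unlabelled oxygen; at them C3-C1 forms, C5-O4 forms, C3-C5 drops to a single bond and C1-O4 drops to a single bond. At the transition state the labelled atoms bear about as much charge, signs aside, as at the reactant end of the path. Take 100 steps computed alike whose labelled atoms bear about as much charge, signs aside, at the transition state: acetonitrile in the conductor-like model lowers the barrier in 54 of them, leaves it about the same in 33 and raises it in 13; this step is among the 54 with the lower barrier; in SMD acetonitrile lowers this step's barrier.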